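For the step `CC(=O)/[CH:2]=[CH:9]/[CH:4]=[CH2:1].CC/[CH:7]=[N:8]/C>>CC[C@@H:7]1[CH2:1][CH:4]=[CH:9][C@H:2](C(C)=O)[N:8]1C`, how high is the barrier, and how far does that number differ from level to level on one set of geometries?

Two bonds have to be made, C1-C7 and C2-N8. No atom pair loses its bond entirely in the drawing. C1-C4 drops to a single bond, C9-C2 drops to a single bond, C7-N8 drops to a single bond, and C4-C9 rises to a double bond. The ethyl group stays on C7, the acetyl group on C2 and the methyl group on N8. C7 ends up bonded to C1 and N8 to C2, so a six-membered ring closes, with the double bond now between C4 and C9.

The step drawn here, read from left to right, is a hetero-Diels-Alder reaction of a diene with a heterodienophile.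

The saddle point and the minima on both sides were optimised at B3LYP-D3(BJ)/def2-SVP in the gas phase. At the saddle point the reacting atoms form a ring of six atoms, and the arrangement is endo, with the acetyl carbonyl group s-trans to the C9-C2 double bond. Every other level here is a single point on those structures. Three questions are open. How high is the barrier at the level of the geometry? What does each other level give for it? How far does each of those numbers stand from the first?

Energies are given in electronic energy at B3LYP-D3(BJ)/def2-SVP in the gas phase and a barrier is counted from the separated molecules, unless something else is named. The step has a barrier that comes to 20.4 kcal/mol above the separated molecules, in electronic energy at B3LYP-D3(BJ)/def2-SVP in the gas phase. The first single point on these structures yields a barrier that comes to 32.7 kcal/mol above the separated molecules, in electronic energy at B3LYP/6-31G(d)//B3LYP-D3(BJ)/def2-SVP in the gas phase. The second brings a barrier that comes to 24.6 kcal/mol above the separated molecules, in electronic energy at B3LYP-D3(BJ)/def2-TZVP//B3LYP-D3(BJ)/def2-SVP in the gas phase. The third yields a barrier that comes to 21.7 kcal/mol above the separated molecules, in electronic energy at M06-2X/6-31G(d)//B3LYP-D3(BJ)/def2-SVP in the gas phase. The fourth supplies a barrier that comes to 23.1 kcal/mol above the separated molecules, in electronic energy at M06-2X/6-311+G(d,p)//B3LYP-D3(BJ)/def2-SVP in the gas phase. The fifth and final one comes out with a barrier that comes to 21.2 kcal/mol above the separated molecules, in electronic energy at PBE0-D3(BJ)/def2-TZVP//B3LYP-D3(BJ)/def2-SVP in the gas phase.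

Now the two ends of the step. The reaction has a reaction energy of -28.1 kcal/mol between the separate, relaxed molecules of the two sides, in electronic energy at B3LYP-D3(BJ)/def2-SVP in the gas phase. In the same order of levels, the next single point yields a reaction energy of -14.6 kcal/mol between the separate, relaxed molecules of the two sides, in electronic energy at B3LYP/6-31G(d)//B3LYP-D3(BJ)/def2-SVP in the gas phase. Then comes a reaction energy of -20.5 kcal/mol between the separate, relaxed molecules of the two sides, in electronic energy at B3LYP-D3(BJ)/def2-TZVP//B3LYP-D3(BJ)/def2-SVP in the gas phase. Next stands a reaction energy of -34.1 kcal/mol between the separate, relaxed molecules of the two sides, in electronic energy at M06-2X/6-31G(d)//B3LYP-D3(BJ)/def2-SVP in the gas phase. The fourth value is a reaction energy of -31.5 kcal/mol between the separate, relaxed molecules of the two sides, in electronic energy at M06-2X/6-311+G(d,p)//B3LYP-D3(BJ)/def2-SVP in the gas phase. The fifth is a reaction energy of -31.7 kcal/mol between the separate, relaxed molecules of the two sides, in electronic energy at PBE0-D3(BJ)/def2-TZVP//B3LYP-D3(BJ)/def2-SVP in the gas phase.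

What remains is the distance of each barrier from the level of the geometry, taken in the same order. Starting with the first single point, from B3LYP-D3(BJ)/def2-SVP to B3LYP/6-31G(d)//B3LYP-D3(BJ)/def2-SVP the barrier, counted from the separated molecules, rises by 12.3 kcal/mol; both barriers are in electronic energy in the gas phase. For the second, from B3LYP-D3(BJ)/def2-SVP to B3LYP-D3(BJ)/def2-TZVP//B3LYP-D3(BJ)/def2-SVP the barrier, counted from the separated molecules, rises by 4.2 kcal/mol; both barriers are in electronic energy in the gas phase. Third in line, from B3LYP-D3(BJ)/def2-SVP to M06-2X/6-31G(d)//B3LYP-D3(BJ)/def2-SVP the barrier, counted from the separated molecules, rises by 1.3 kcal/mol; both barriers are in electronic energy in the gas phase. For the fourth, from B3LYP-D3(BJ)/def2-SVP to M06-2X/6-311+G(d,p)//B3LYP-D3(BJ)/def2-SVP the barrier, counted from the separated molecules, rises by 2.7 kcal/mol; both barriers are in electronic energy in the gas phase. Finally, from B3LYP-D3(BJ)/def2-SVP to PBE0-D3(BJ)/def2-TZVP//B3LYP-D3(BJ)/def2-SVP the barrier, counted from the separated molecules, moves by 0.8 kcal/mol: the two values count as about the same; both barriers are in electronic energy in the gas phase.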